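`[Ni:5]([Br:4])(<-[C:3]1N(C=CN1c1c(cc(C)cc1C)C)c1c(C)cc(cc1C)C)[CH2:6][CH2:1]c1c(N(CC)c2nc(cc(C)n2)C)ccc(c1)C(C)(C)C`

I begin with what stays the same on both sides of the step. Ni5 keeps Br4 and C3, C1 keeps its aryl ring, and that ring keeps its tert-butyl group and its ethyl amino pyrimidine group. The two mesityl wings stay on the carbene ring as well. I write the step out: `[Ni:5]([Br:4])(<-[C:3]1N(C=CN1c1c(cc(C)cc1C)C)c1c(C)cc(cc1C)C)[CH2:6][CH2:1]c1c(N(CC)c2nc(cc(C)n2)C)ccc(c1)C(C)(C)C>>[NiH:5]<-1(<-[C:3]2N(C=CN2c2c(cc(C)cc2C)C)c2c(C)cc(cc2C)C)([Br:4])<-[CH2:6]=[CH:1]1c1cc(ccc1N(CC)c1nc(cc(n1)C)C)C(C)(C)C`. Arrows in the drawing mark ligand atoms that lend electrons to the metal, and arrows from neighbouring carbons stand together for one side-on hold. The change drawn is a beta-hydride elimination at nickel. As drawn, Ni5-H1 forms while C1-H1 breaks; C1 joins Ni5 as part of the bound alkene. The source of both energies and geometries is a neural network potential named OrbMol v2. Next I read what sits on the metal. The ligands on Ni5 at the start include a dimesityl imidazolylidene carbene and bromide. Ni5 also carries C6, and C6 links it to C1. The drawing omits it, but at the start H1 and C1 are already held by Ni5, an agostic contact. At the start C6 stands across Ni5 from C3, at the end the former H1 from Br4, and no rearranged form was calculated.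

The forecaster saw the structures, the type of step, the method and a remark on the start, and no number. The forecaster took the start as a nickel alkyl whose open site the C1-H1 bond already filled, so much of the approach looked paid for, and only a short slide of H1 from C1 onto Ni5 remained. It reasoned that the strongly donating carbene across from C6 weakened Ni5-C6, and that H1 arrived across from weakly directing bromide, where the new hydride had no contest with the carbene. Against that, it counted the hold of the compact, electron-poor metal on the agostic bond as a stabilised start that added some height. It credited the aryl on C1 twice, for a developing alkene in conjugation with the ring and for a weakened benzylic C1-H1 bond. It judged that the mesityl wings and the crowded ortho amino-pyrimidine group would cost a little as the alkene rotated, though little motion was needed at the saddle. It settled on a barrier of moderate height and a saddle point that was product-like in the hydride bond, with C1-H1 substantially stretched.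

Now the calculation, and I take the start first. C1-H1 is 1.21 Å before the step. Before the step Ni5-C1 measures 2.14 Å. The angle C1-H1-Ni5 is 96° before the step. Before the step Ni5-C6 is 1.88 Å, at the saddle point 2.00 Å. I want the energies next, and I hold the forecast beside each number. OrbMol v2 imitates ωB97M-V/def2-TZVPD, and a small network trained at that level on similar steps corrected the electronic energies. All three points were computed with paired spins, as a singlet. Gas-phase electronic energy is meant, counted from the starting minimum, except where stated. The computation returns a saddle point 2.8 kcal/mol above the start in electronic energy. The barrier is that of one starting conformer. The forecast of 7.0 kcal/mol for the barrier in electronic energy was 4.2 kcal/mol too high. End minus start is 0.9 kcal/mol in electronic energy, too little to call one the lower. In one direction, forward or back, the barrier lies near the method's error. I also note 2.1 kcal/mol as the free energy of activation at 298 K and one atmosphere (low modes after Grimme). The correction enters the electronic energy only, and the thermal terms are the potential's own. In free energy at 298 K, end minus start is 0.9 kcal/mol. Zero-point energy is missing from the electronic energies, and a hydrogen moves in this step. Last I look at the transition state itself. Ni5-H1 comes to 1.45 Å at the saddle, against 1.64 Å before the step and 1.44 Å after the step. For Ni5-H1 in the transition state the forecast was 1.47 Å, 0.02 Å too long. C6-C1 measures 1.40 Å in the transition state, against 1.48 Å before the step and 1.36 Å after the step. Ni5-C3 comes to 1.91 Å at the saddle, against 1.96 Å before the step and 1.87 Å after the step. Ni5-Br4 goes from 2.31 Å through 2.37 Å at the saddle point to 2.40 Å. The saddle-point length of C1-H1 is left out, as the method fixes it less well.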